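Question: for the step `CC(C)(C)[C@@H:3]1[CH2:7][C:1](=O)[O:5]1>>CC(C)(C)[CH:3]=[CH2:7].O=[C:1]=[O:5]`, which bonds change, how high is the barrier, and what does the transition state look like?

The forecaster saw the structures, the bonds that change, the level, the medium and the question, and it saw no number from the calculation. The reactant `CC(C)(C)[C@@H:3]1[CH2:7][C:1](=O)[O:5]1` is a four-membered ring of three carbons and one oxygen. C3 carries the tert-butyl group and is bonded to O5 and to C7. C7 is a methylene carbon joined to C1, and C1 is the carbonyl carbon, joined to O5. The products are the alkene `[CH2:7]=[CH:3]C(C)(C)C` and carbon dioxide `O=[C:1]=[O:5]`. Two bonds break, C7-C1 and C3-O5. C7-C3 rises to a double bond in the alkene, and O5-C1 rises to a double bond in carbon dioxide.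

From these structures the forecaster reasoned that the ring would open in a cycloreversion with both bonds breaking in one event. The forecaster argued that the polar carbon-oxygen bond should break with considerable heterolytic character and that the carbon-carbon bond would trail it. It expected C3-O5 to be stretched further than C7-C1 at the saddle point, and it guessed a figure for each of the two lengths. The forecaster expected the tert-butyl group to stabilise the positive charge developing at C3 and thereby to lower the barrier. Opening the four-membered ring should help as well. The forecaster weighed these influences and guessed a figure for the barrier. A terminal alkene and carbon dioxide should make the step exothermic, and the forecaster reasoned that this would displace the saddle point toward the reactant. It judged that the long carbon-oxygen bond would offset that displacement. It concluded that the transition state would be central.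

Now to the calculation, beginning with the energies. Barriers are counted from the reactant at its lowest located minimum; unless something else is named they are given in electronic energy, in the gas phase, at ωB97M-V/def2-TZVP//B3LYP-D3(BJ)/def2-SVP. For the step as a whole the calculation gives a -5.7 kcal/mol reaction energy in electronic energy between the separate, relaxed molecules of the two sides at ωB97M-V/def2-TZVP//B3LYP-D3(BJ)/def2-SVP in the gas phase. With the saddle point and the minima on both sides kept as optimised at B3LYP-D3(BJ)/def2-SVP, the barrier in electronic energy above the reactant at its lowest located minimum in the gas phase comes to 36.3 kcal/mol at B3LYP-D3(BJ)/def2-SVP, 44.2 kcal/mol at M06-2X/6-31G(d), 43.3 kcal/mol at ωB97X-D/def2-SVP, 40.4 kcal/mol at ωB97X-D/def2-TZVP and 40.8 kcal/mol at ωB97M-V/def2-TZVP. The blind forecast of 41.0 kcal/mol for the barrier in electronic energy above the reactant at its lowest located minimum at ωB97M-V/def2-TZVP//B3LYP-D3(BJ)/def2-SVP in the gas phase was 0.2 kcal/mol too high, which counts as a hit.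

The next question is the geometry of the saddle point, which has a single imaginary frequency of 764i cm-1. How far do the two breaking bonds stretch on the way there? The ring starts with C7-C1 at 1.53 Å at the reactant end of the path and C3-O5 at 1.47 Å. Next comes C7-C1 at 1.78 Å at the transition state. The forecast of 1.90 Å for C7-C1 was 0.12 Å too long, which counts as a hit. For the carbon-oxygen bond the optimised structure has C3-O5 at 2.17 Å; the forecast of 2.10 Å for C3-O5 was 0.07 Å too short, which counts as a hit.

What do the bond orders add to these distances? By bond order is meant the Wiberg bond order in the IAO basis, by charge the IAO charge, at B3LYP-D3(BJ)/def2-SVP. Of the two breaking bonds, the bond order of C7-C1 at the transition state, 0.57, is larger than that of C3-O5, 0.19. The other two ring bonds stand at a C7-C3 bond order of 1.27 at the transition state and an O5-C1 bond order of 1.48. Two atoms of the departing carbon dioxide come next. The ring oxygen goes from a charge of -0.37 e on O5 at the reactant end of the path to a charge of -0.53 e on O5 at the transition state. The carbonyl carbon goes from a charge of 0.53 e on C1 at the reactant end of the path to a charge of 0.58 e on C1 at the transition state.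

How far has each breaking bond come? C3-O5 stands at 78% of its change in bond order, and C7-C1 stands at 40% of its change in bond order. The motion across the saddle point divides up as well: C7-C1 makes up 71% of the stretching of the two breaking bonds in the imaginary mode, and C3-O5 makes up 29% of the stretching of the two breaking bonds in the imaginary mode. Along the path the bonds change in one stage, with a synchronicity of 0.68 at the transition state. On average the two breaking bonds stand at 59% of their change in bond order at the transition state. As to the place of the saddle point along the path, the blind forecast that the transition state would be central holds: this is a central transition state.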